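`N#CCC[CH2:6][OH:3]`

What happens to this alcohol when it gives off dihydrogen in one step, and how high is the barrier of a step of that sort?

Start with the ring of atoms in which the bonds change: at the saddle point, the reacting atoms C6, H6, H3 and O3 form a ring of four atoms. The reaction as drawn is `N#CCC[CH2:6][OH:3]>>[H][H].N#CCC[CH:6]=[O:3]`. What changes in this step is this: a hydrogen-hydrogen bond forms, a carbon-hydrogen bond breaks, a hydrogen-oxygen bond breaks and a carbon-oxygen single bond becomes a double bond; the class of this step holds steps that start from one molecule, taken from two public data sets and computed anew, that share one pattern of such changes with it. The sorting looks at the changing bonds and at which of them share an atom, at nothing beyond in the molecule; the members hold up to 9 non-hydrogen atoms.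

The reactant is one open-chain molecule with four carbons in its chain. A cyano group stands at one end of the chain, and C6 stands at the other, with two methylene groups between C6 and the cyano carbon. C6 bears two hydrogens, H6 among them, and the oxygen O3. O3 bears H3 and is joined to C6 by a single bond. The two hydrogens that leave therefore sit on neighbouring atoms, H6 on the carbon and H3 on the oxygen. The C6-H6 bond breaks and the O3-H3 bond breaks. The H3-H6 bond forms between two atoms that are not bonded in the reactant, and the O3-C6 bond rises to a double bond. One molecule gives two: dihydrogen and an aldehyde, in which C6 now bears a single hydrogen and O3 bears none.

One level throughout, B3LYP-D3(BJ)/def2-SVP, geometries and harmonic frequencies included; 298.15 K, an ideal gas at 1 atm; in this class one molecule passes through the saddle point; each barrier is taken from the minimum at the reactant end of the path. A Gibbs free energy of activation adds to the electronic barrier the changes in zero-point energy, thermal enthalpy and, times minus the temperature, entropy. This step's barrier is 87.9 kcal/mol in electronic energy and 82.8 kcal/mol in free energy: a correction of -5.1 kcal/mol. 102 of this class's steps give a median correction of -5.9 kcal/mol; their middle four fifths span -6.9 kcal/mol to -5.4 kcal/mol; the step told here lies over that range. To estimate a further step of this class, take 5.9 kcal/mol off its electronic barrier and expect to be within 1.0 kcal/mol, as for at least four in five counted steps. The rule's answer for this step is 82.0 kcal/mol, the calculated barrier 82.8 kcal/mol; they part by 0.8 kcal/mol: inside the margin; the margin is the greater distance from the median to an end of the range, so a step past the end nearer the median may still fall inside it.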